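`CC(=O)OC[C:4]1=[C:9](C(F)(F)F)[C@H:3]2CC[C@@H:8]1[C:5]2=[O:2]>>CC(=O)OC[C:4]1=[CH:8]CC[CH:3]=[C:9]1C(F)(F)F.[C-:5]#[O+:2]`

`CC[C:4]1=[C:9](C(F)(F)F)[C@H:3]2CC[C@@H:8]1[C:5]2=[O:2]>>CC[C:4]1=[CH:8]CC[CH:3]=[C:9]1C(F)(F)F.[C-:5]#[O+:2]`

Read from left to right, both reactions drawn here are of one class: each is a cheletropic loss of carbon monoxide from a cyclic ketone to a diene.

The single change between the two structures stands on C4: the acetoxymethyl member carries there an acetoxymethyl group, a methylene bound to the oxygen of an acetate ester, and the ethyl member carries an ethyl group. Each reactant is a bicyclic ketone built on a six-membered carbon ring. In that ring, C4 and C9 are joined by a double bond, C9 bears a trifluoromethyl group, and two methylene carbons link C3 to C8. The carbonyl carbon C5, with its oxygen O2, bridges C3 and C8. In both members two bonds break, C3-C5 and C8-C5, and no bond forms between atoms that were apart. In the same step C3-C9 rises to a double bond, C4-C8 rises to a double bond and C9-C4 drops to a single bond, while C5-O2 is drawn double in the ketone and triple in the departing molecule. The varied group sits next to a reacting atom: C4 holds neither breaking bond, and it is bonded directly to C8, one end of C8-C5. C4 is itself an atom of C4-C8 and C9-C4, the two ring bonds that change order around it. The products of each member are carbon monoxide, made up of C5 and O2, and a diene in which the double bonds C3-C9 and C4-C8 are joined through C9-C4, with the varied group on C4 and the trifluoromethyl group on C9.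

No structure is optimised anew for the other kind of energy: geometries and harmonic frequencies are those of B3LYP-D3(BJ)/def2-SVP; gaps of 1.0 kcal/mol or less are left uncalled; both members' barriers are counted from the reactant at its lowest located minimum; the numbers compared are barriers at B3LYP-D3(BJ)/def2-SVP in the gas phase; 298.15 K and 1 atm, ideal gas, are the conditions of the free energies. In electronic energy one finds a barrier of 34.8 kcal/mol for the acetoxymethyl member and of 34.9 kcal/mol for the ethyl member: 0.1 kcal/mol apart, and so too close to call. The acetoxymethyl member comes to a barrier of 31.2 kcal/mol in free energy, the ethyl member to one of 32.8 kcal/mol; between the two lies a gap of 1.6 kcal/mol, the acetoxymethyl member being the lower. The change from electronic energy to free energy moves the acetoxymethyl member's barrier by -3.6 kcal/mol and the ethyl member's by -2.1 kcal/mol; the gap, the ethyl member's barrier less the acetoxymethyl member's, goes from +0.1 kcal/mol to +1.6 kcal/mol: a move of 1.5 kcal/mol. For the 320 pairs counted in this class, which 264 reactions make up, 3.0 kcal/mol is the median size of a barrier's move and 0.3 kcal/mol that of a gap's; eight of ten gaps move by 0.8 kcal/mol or less; among the 131 pairs with a called gap in electronic energy the order is the same in free energy for 111, the other way round for none and too close to call for 20; the count holds this pair too. If a further pair of this class is in question, the gap in free energy is usually found within 0.8 kcal/mol of the gap in electronic energy; against a gap's 0.3 kcal/mol, a barrier's own median move is 3.0 kcal/mol: twice as much or more; what is counted is how the change of the kind of energy carries through a pair, not the error of the harmonic treatment. This pair's own move of the gap, 1.5 kcal/mol, lies beyond the 0.8 kcal/mol of eight in ten; too close to call in electronic energy, the pair's order is called in free energy: the acetoxymethyl member has the lower barrier.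

How often such an estimate holds was counted on some computed cases of the class; for further cases it may hold less often.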